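The question is which bonds change between which labelled atoms in `C[B:2](C)[CH2:7]/[CH:1]=[CH:5]\Cc1ccccc1>>C[B:2](C)[C@H:5](Cc1ccccc1)[CH:1]=[CH2:7]`, and how high the barrier of that step is. On the left, boron B2 carries two methyl groups and the methylene carbon C7, and no atom bears a formal charge. C7 is bonded to C1, and C1 is joined to C5 by a double bond drawn cis: C7 and the methylene of the benzyl group stand on the same side of it. C1 bears one hydrogen and no substituent. C5 bears one hydrogen and the benzyl group, whose phenyl group lies two bonds from C5 and takes no part in the bond changes. The step drawn here, read from left to right, is a 1,3-borotropic shift of an allylboron compound. The three carbons C7, C1 and C5 form the chain along which boron changes its carbon partner. B2-C5 forms and B2-C7 breaks in the same step. C7-C1 rises to a double bond, and C1-C5 drops to a single bond. The two methyl groups stay on B2, the benzyl group stays on C5, and no hydrogen changes its carbon. New in the product are the boron-carbon bond at C5 and the terminal double bond between C1 and C7. C5 now bears boron, the benzyl group, C1 and one hydrogen, and it is a stereocentre, drawn in one configuration; the reactant has no stereocentre. C7 is now a methylene end with no bond to boron, and B2 again carries three carbons. The geometries come from B3LYP-D3(BJ)/def2-SVP; the barriers, electronic energies in the gas phase, count from the reactant at its lowest located minimum. The barrier of this step: 19.1 kcal/mol at B3LYP-D3(BJ)/def2-SVP; 20.5 kcal/mol at B3LYP-D3(BJ)/def2-TZVP; the move, +1.4 kcal/mol. Of its class 49 steps are computed alike: for them that move has a median of +2.2 kcal/mol, and eight of ten lie between +1.6 kcal/mol and +2.6 kcal/mol: this step lies under the lower end of that span. The barrier at B3LYP-D3(BJ)/def2-SVP with the class's median added came within 0.6 kcal/mol of the barrier at B3LYP-D3(BJ)/def2-TZVP in eight of ten or more of these steps: allow for as much on a next step of the class. For this step the sum is 21.3 kcal/mol and the barrier at B3LYP-D3(BJ)/def2-TZVP 20.5 kcal/mol: 0.8 kcal/mol apart, outside the allowance; taken as it is, the barrier at B3LYP-D3(BJ)/def2-SVP misses that at B3LYP-D3(BJ)/def2-TZVP by 1.4 kcal/mol; this step is itself among the 49 steps counted.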